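`O=[c:2]1[o:5][n:1][c:4](-[c:8]2ccccc2Cc2ccccc2)[o:9]1>>O=[C:2]=[O:5].c1ccc(Cc2cccc[c:8]2[N:1]=[C:4]=[O:9])cc1`

`CC(=O)c1cccc[c:8]1-[c:4]1[n:1][o:5][c:2](=O)[o:9]1>>CC(=O)c1cccc[c:8]1[N:1]=[C:4]=[O:9].O=[C:2]=[O:5]`

One class holds both reactions shown: taken from left to right as drawn, either one is a loss of carbon dioxide from a dioxazolone to an isocyanate (the Lossen type).

One swap separates the benzyl member from the acetyl member: a benzyl group on the aryl ring of the one stands as an acetyl group on the aryl ring of the other. Left-hand side of each member: a single molecule, an aryl ring joined by a carbon-carbon bond to a five-membered dioxazolone ring. Right-hand side of each member: two molecules, carbon dioxide and an aryl isocyanate. The labels run alike in both members, so the bond changes get noted once. Ring atoms: C2 and C4 are the carbons, O5 and O9 the oxygens, N1 the nitrogen. C8 is the aryl carbon that carries the dioxazolone ring through C4. New on the right-hand side: C8-N1 forms, putting the nitrogen on the aryl ring. Gone from the left-hand side: C8-C4 breaks, N1-O5 breaks and C2-O9 breaks. C4-O9 rises to a double bond, in the isocyanate. O5-C2 rises to a double bond, in carbon dioxide. Now the changed group: none of its atoms is among those whose bonds change. In both members it sits on the aryl carbon next to C8. On the left-hand side that puts it beside the carbon holding the dioxazolone ring, and on the right-hand side beside the carbon holding the isocyanate nitrogen N1.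

A reaction energy is, for both members, the difference between the separate, relaxed molecules of the two sides, left-hand side subtracted from right-hand side; what is compared throughout is the electronic reaction energy at B3LYP-D3(BJ)/def2-SVP; reaction energies are ranked with their signs, the more negative being the lower, and not ranked at 1.0 kcal/mol or less apart; structures are not part of the comparison: reactants and products are the gas-phase ones in both media. The benzyl member has a reaction energy of -42.9 kcal/mol in the gas phase, the acetyl member one of -46.5 kcal/mol: the acetyl member is lower in reaction energy by 3.6 kcal/mol. The benzyl member's reaction energy in a conductor-like polarizable continuum model of acetonitrile amounts to -42.1 kcal/mol, the acetyl member's to -44.3 kcal/mol: the acetyl member is lower in reaction energy by 2.2 kcal/mol. Run the acetyl member's reaction forwards and the benzyl member's backwards, on paper: the energy of that exchange is the acetyl member's reaction energy less the benzyl member's. On going from the gas phase to the conductor-like model of acetonitrile the reaction energy of the benzyl member shifts by +0.8 kcal/mol, the one of the acetyl member by +2.2 kcal/mol; the difference was -3.6 kcal/mol and becomes -2.2 kcal/mol: a change of 1.4 kcal/mol. Within the class (269 counted pairs from 190 reactions), signs aside, the median is 1.1 kcal/mol for a reaction energy's shift and 0.2 kcal/mol for a difference's change, and 0.5 kcal/mol bounds the change in eight pairs out of ten; 104 pairs can be ranked in the gas phase, and in the conductor-like model of acetonitrile the ranking is unchanged in 96, reversed in none and lost, as too close, in 8; this pair was itself counted. In the case of one more pair from this class, the difference in the gas phase serves as the estimate in the conductor-like model of acetonitrile, to within 0.5 kcal/mol eight times out of ten; the ranking is kept in 96 of 104 ranked pairs; the 0.2 kcal/mol of a difference compares with 1.1 kcal/mol for a reaction energy on its own: at least double; what is measured is the change of medium, not the error of the continuum model. Held against that rule, this pair's difference changes by 1.4 kcal/mol, outside the rule's 0.5 kcal/mol; the ranking is the same both times: the acetyl member lies lower in the gas phase and in the conductor-like model of acetonitrile.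

How often such an estimate holds was counted on some computed cases of the class; for further cases it may hold less often.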